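In `CC(C)[C:1]#[C:9][CH2:8][O:4][S@:3](C)=O>>CC(C)[C:1](=[C:9]=[CH2:8])[S@@:3](C)(=O)=[O:4]`, which bonds have to be made and broken, and what stands at the reacting atoms on each side? C1-S3 has to be made and C8-O4 has to be broken. The step drawn here, read from left to right, is a [2,3] rearrangement of a propargyl sulfinate to an allenyl sulfone. On the left stands an open-chain molecule with a carbon-carbon triple bond between C1 and C9. C1 carries an isopropyl group, and C9 is joined to the methylene carbon C8. C8 is bonded to O4, and O4 to the sulfur S3. Besides O4, S3 carries a methyl group and a doubly bonded oxygen, which makes three neighbours, and it also has a lone pair. S3 is a stereocentre as drawn on the left. On the right stands an allene, with C8 as its methylene end, C9 in the middle and C1 at the substituted end. C1 bears the isopropyl group and S3. S3 has four neighbours: C1, the methyl group, O4 and the other oxygen, with both oxygens doubly bonded. C1 and C8 are the two ends of the three-carbon unit: the new bond stands at one end and the lost bond stood at the other. C9-C8 rises to a double bond, and O4-S3 rises to a double bond. The triple bond C1-C9 is a double bond on the right. At the transition state the reacting atoms C1, C9, C8, O4 and S3 form a ring of five atoms. All energies are electronic energies in the gas phase; one set of geometries, optimised at B3LYP-D3(BJ)/def2-SVP, serves both levels; by reaction energy is meant the difference between the reactant and the product, each at its lowest located minimum. For this step the calculation gives a reaction energy of 0.6 kcal/mol at B3LYP-D3(BJ)/def2-SVP and of -12.1 kcal/mol at B3LYP-D3(BJ)/def2-TZVP: the reaction energy shifts by -12.7 kcal/mol; so the reaction energy changes sign with the level. For this class (78 counted steps), the shift has a median of -14.3 kcal/mol, eight of ten from -15.3 kcal/mol to -13.1 kcal/mol; among those counted, this step lies over that span. Given a further step of the class, take 14.3 kcal/mol off the value at B3LYP-D3(BJ)/def2-SVP, and the result estimates its reaction energy at B3LYP-D3(BJ)/def2-TZVP; the margin is 1.2 kcal/mol, as far as that span reaches from the median; the margin is on the shift between the two levels alone, not on how accurate either level is. This step by the rule: 0.6 kcal/mol less 14.3 kcal/mol comes to -13.7 kcal/mol, where B3LYP-D3(BJ)/def2-TZVP gives -12.1 kcal/mol, 1.6 kcal/mol away, outside the margin.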